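`CO[C:2]1=[CH:1][C@@H:6]2[C:7](=O)[O:10][C@H:8]1[C:3](C(F)(F)F)=[CH:9]2>>O=[C:7]=[O:10].CO[c:2]1[cH:8][c:3](C(F)(F)F)[cH:9][cH:6][cH:1]1`

`CO[C:2]1=[CH:1][C@@H:6]2[C:7](=O)[O:10][C@H:8]1[C:3](c1ccccc1)=[CH:9]2>>O=[C:7]=[O:10].CO[c:2]1[cH:8][c:3](-c2ccccc2)[cH:9][cH:6][cH:1]1`

The pair shown is made of two reactions of a single class: each time, from left to right as drawn, a retro-Diels-Alder loss of carbon dioxide from the bicyclic adduct of a 2-pyrone and an alkyne.

One change between the two structures: C3 carries a trifluoromethyl group in the trifluoromethyl member and a phenyl group in the phenyl member. From here on I mean both members. Left-hand side: one molecule, a bridged bicycle with bridgeheads C6 and C8. Three bridges join them: the C1-C2 double bond, with the methoxy group on C2; the C9-C3 double bond; and the ester link, where C7 is the carbonyl carbon and O10 the ring oxygen. Right-hand side: two molecules. One is carbon dioxide, built from C7, O10 and the carbonyl oxygen. The other is a benzene ring whose atoms run C1, C2, C8, C3, C9, C6.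

What's gone: C6-C7 and C8-O10 break, and these two bonds are what tie C7 and O10 to the ring carbons on the left. What's new: C7-O10 rises to a double bond. C6-C1, C6-C9, C8-C2 and C3-C8 gain double-bond character, and C1-C2 and C9-C3 end up as bonds of the benzene ring.

Where the changed group sits: on the left, on C3, an end of the C9-C3 double bond. C3 is bonded directly to C8, which loses O10, and lies two bonds from C6, through C9. On the right, it is on C3 of the benzene ring, with C8 between it and the methoxy-bearing C2.

What is compared throughout is the electronic reaction energy at B3LYP-D3(BJ)/def2-SVP; the four numbers rest on the structures optimised in the gas phase; both reaction energies are defined alike: the difference between the separate, relaxed molecules of the two sides, with the left-hand side subtracted; which member has the lower, that is the more negative, reaction energy is said only for differences above 1.0 kcal/mol.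

In the gas phase the reaction energy of the trifluoromethyl member is -47.1 kcal/mol and that of the phenyl member -45.1 kcal/mol: the trifluoromethyl member is lower in reaction energy by 2.0 kcal/mol.

The trifluoromethyl member has a reaction energy of -44.4 kcal/mol in a conductor-like polarizable continuum model of acetonitrile, the phenyl member one of -42.3 kcal/mol: the trifluoromethyl member is lower in reaction energy by 2.1 kcal/mol.

Subtracting the trifluoromethyl member's reaction energy from the phenyl member's gives the energy of a formal exchange: the phenyl member's reaction forwards, the trifluoromethyl member's backwards.

The shifts from the gas phase to the conductor-like model of acetonitrile are +2.7 kcal/mol (the trifluoromethyl member) and +2.8 kcal/mol (the phenyl member); with its sign, the difference is +2.0 kcal/mol before and +2.1 kcal/mol after the change, 0.1 kcal/mol apart.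

From 247 reactions of this class 329 pairs were formed and counted: by size, reaction energies shift by 3.1 kcal/mol in the median and differences change by 0.3 kcal/mol; eight in ten differences change by no more than 0.5 kcal/mol; ranking is possible in the gas phase for 250 pairs: in the conductor-like model of acetonitrile the ranking comes out the same in 237, opposite in none, too close to call in 13; this pair was itself counted for the class.

If a further pair from the class is to be judged, estimate the difference in the conductor-like model of acetonitrile by the one in the gas phase; eight times out of ten the two lie within 0.5 kcal/mol; of the 250 ranked pairs the ranking survives in 237; for a single reaction energy the median shift is 3.1 kcal/mol: at least twice a difference's 0.3 kcal/mol; the counts compare one setting with the other and give no verdict on the continuum model.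

This pair: a change of 0.1 kcal/mol in the difference, within the 0.5 kcal/mol that covers eight pairs in ten; and the trifluoromethyl member keeps the lower reaction energy from the gas phase to the conductor-like model of acetonitrile.

How often such an estimate holds was counted on some computed cases of the class; for further cases it may hold less often.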